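`O=[N+]([O-])c1cccc(-[c:5]2[o:1][c:7](=O)[n:3](C3CC3)[n:9]2)c1`

Notes to self, from the drawing: a cyclopropyl group sits on N3, a phenyl ring sits on C5 with a nitro group meta to that link, and C7 carries an exocyclic carbonyl oxygen, as drawn in `O=[N+]([O-])c1cccc(-[c:5]2[o:1][c:7](=O)[n:3](C3CC3)[n:9]2)c1>>O=[C:7]=[O:1].O=[N+]([O-])c1cccc([C:5]#[N+:9][N-:3]C2CC2)c1`. The step drawn here, read from left to right, is a loss of carbon dioxide from a 1,3,4-oxadiazol-2(3H)-one to a nitrile imine. The reactant is one neutral molecule built around a five-membered ring of O1, C5, N9, N3 and C7. O1 is the ring oxygen, bonded to C5 and C7. C7 is the carbonyl carbon, and its other ring neighbour is N3. N3 is bonded to N9, and N9 has no substituent at all: its neighbours are N3 and C5, with C5-N9 drawn as the ring's carbon-nitrogen double bond in a Kekulé form. No ring atom carries a formal charge. Two bonds break, C5-O1 and N3-C7. Cutting both splits the ring into a two-atom fragment, C7 with O1, and a three-atom chain, C5, N9 and N3. The fragment is carbon dioxide: C7-O1 rises to a double bond, and C7 now bears two doubly bonded oxygens and nothing else. The chain, with the aryl ring on C5 and the cyclopropyl group on N3, is the nitrile imine: C5-N9 is now a triple bond, N9 has a formal positive charge, and N3 has a formal negative charge and two neighbours, N9 and the cyclopropyl carbon.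

Both barriers count from the reactant at its lowest located minimum, at B3LYP-D3(BJ)/def2-SVP, with geometries and harmonic frequencies of that level, as an ideal gas at 298.15 K and 1 atm; in this class one molecule passes through the saddle point. To the electronic barrier are added the changes in zero-point energy and thermal enthalpy and the entropy term, which is minus the temperature times the change in entropy. This step's correction, -5.2 kcal/mol, is the barrier in free energy, 51.0 kcal/mol, less the electronic barrier, 56.2 kcal/mol. 111 steps counted for the class: a median correction of -4.8 kcal/mol, four in five between -5.7 kcal/mol and -4.2 kcal/mol; this step's correction lies inside that range. With 4.8 kcal/mol taken off, the electronic barrier met the barrier in free energy within 0.9 kcal/mol in at least four of five counted steps; the same serves for a further step of the class. Applied here the rule yields 51.4 kcal/mol, the calculation 51.0 kcal/mol; that leaves 0.4 kcal/mol, which is inside the margin.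

How often such an estimate holds was counted on some computed cases of the class; for further cases it may hold less often.

With the geometries unchanged, a better level, ωB97M-V/def2-TZVP, gives this step an electronic barrier of 63.2 kcal/mol.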